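`O=[S:6]1(=O)[CH2:7][CH:4]=[C:2](Cl)[C@H:9]1c1ccccc1>>O=[S:6]=O.Cl/[C:2]([CH:4]=[CH2:7])=[CH:9]/c1ccccc1`

`O=[S:6]1(=O)[CH2:7][CH:4]=[C:2](F)[C@H:9]1c1ccccc1>>O=[S:6]=O.F/[C:2]([CH:4]=[CH2:7])=[CH:9]/c1ccccc1`

The two reactions drawn here belong to one class: read from left to right, each is a cheletropic loss of sulfur dioxide from a 3-sulfolene to a diene.

Start with the one change: the chloro member has a chlorine atom on C2, and the fluoro member has a fluorine atom there. Everything else in the two drawings is identical. Each starting material is a five-membered ring. Going round it from sulfur, S6 carries two oxygens and is bonded to the methylene carbon C7; C7 is bonded to C4, C4 is double-bonded to C2, C2 is bonded to C9, and C9 is bonded back to S6. C9 also carries a phenyl group and one hydrogen, and it is the stereocentre of the ring. In both members C7-S6 and C9-S6 break, and no pair of atoms that stood apart becomes bonded. C7-C4 rises to a double bond, C2-C9 rises to a double bond, and C4-C2 drops to a single bond. The halogen stays on C2, an atom that keeps its three neighbours; C2 stands next to C9, one of the two carbons that lose sulfur. The products are sulfur dioxide and an open-chain diene: the methylene carbon C7, then C4, then C2 with its halogen, then C9 with its phenyl group.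

Which barrier is the lower is said only for gaps over 1.0 kcal/mol; all barriers here come from one level, B3LYP-D3(BJ)/def2-SVP, in the gas phase; one set of geometries, from B3LYP-D3(BJ)/def2-SVP, serves both kinds of energy, and the harmonic frequencies come from there too; either member's barrier starts from the reactant at its lowest located minimum; for the free energies every molecule counts as an ideal gas at 1 atm and 298.15 K. In electronic energy, the chloro member has a barrier of 19.9 kcal/mol and the fluoro member one of 18.8 kcal/mol: the two lie 1.1 kcal/mol apart, and the fluoro member has the lower barrier. In free energy one finds a barrier of 17.4 kcal/mol for the chloro member and of 16.3 kcal/mol for the fluoro member; the fluoro member's is the lower by 1.1 kcal/mol. The chloro member's barrier moves by -2.5 kcal/mol from electronic energy to free energy, the fluoro member's by -2.5 kcal/mol: taken as the fluoro member's barrier less the chloro member's, the gap is -1.1 kcal/mol before the change and after, the same to the tenth. For the 438 pairs counted in this class, which 294 reactions make up, the sizes of the moves have these medians: 2.5 kcal/mol for a barrier, 0.5 kcal/mol for a gap; for eight of ten gaps the move is 1.2 kcal/mol or less; among the 266 pairs with a called gap in electronic energy the order is the same in free energy for 220, the other way round for none and too close to call for 46; this pair is one of those counted. When a further pair of the class is taken up, take the gap in electronic energy as the estimate of the gap in free energy, usually to within 1.2 kcal/mol; a single barrier is another matter: its median move, 2.5 kcal/mol, is at least twice the gap's, 0.5 kcal/mol; these numbers leave aside how near the harmonic treatment comes to the truth. Here the gap moves by 0.0 kcal/mol, which is within the allowance of 1.2 kcal/mol; the pair's order holds: the fluoro member has the lower barrier in electronic energy and in free energy.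

How often such an estimate holds was counted on some computed cases of the class; for further cases it may hold less often.

Outside that comparison, on the same geometries, the more reliable ωB97M-V/def2-TZVP gives electronic barriers of 34.7 kcal/mol for the chloro member and 33.6 kcal/mol for the fluoro member.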